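The forecaster had the two drawn structures, the list of bonds that change, and the method to be used; it had no geometry of the saddle point and no energy. The reactant is `C[C:1](N)([N:3]=[CH2:5])[OH:9]` and the product is `C/[C:1](N)=[N:3]\[CH2:5][OH:9]`. As drawn, C1 of the reactant bears a methyl group, an amino group, the hydroxyl oxygen O9 and the imine nitrogen N3, and N3 is doubly bonded to the methylene carbon C5. In the product the hydroxyl group sits on C5. Between the two pictures C1-O9 breaks and C5-O9 forms. C1-N3 rises to a double bond, and C5-N3 drops to a single bond. The reacting atoms C1, N3, C5 and O9 form a ring of four atoms at the transition state.

From these structures the forecaster reasoned about the two partial bonds to oxygen. It reasoned that positive charge would build on C1 as the bond to O9 lengthens, and that the amino nitrogen and N3 would spread this charge. The forecaster concluded that the breaking bond should therefore stretch readily and should be somewhat the longer of the two at the transition state. The unsubstituted carbon C5 was thought to accept the oxygen well, so the forecaster expected a comparatively short forming bond. On the position of the transition state the forecaster argued that the product should lie below the reactant thanks to the conjugation of its amidine unit. It thought that the small ring would nevertheless force the two partial bonds to be roughly equal, so its guess was a central transition state. For the barrier the forecaster reasoned that a four-centre shift with no outside help should be costly, and that the stabilised cationic character at C1 should take something off that cost.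

The saddle point and the energies are the RGD1 data set's: electronic energies at B3LYP-D3/TZVP in the gas phase, each side as the set optimised it. The set assigned the saddle point to this reaction with a trained classifier and reports no path followed from it at a DFT level. Bond orders (Wiberg, IAO basis) and IAO charges are ours, at B3LYP-D3(BJ)/def2-SVP on the set's geometries. The set lists the step the other way round, so the barrier at the set's level is counted from the set's energies of the saddle point and of the side told here as the reactant.

The geometry comes before the energies. In the optimised saddle point the breaking bond appears as C1-O9 measuring 2.21 Å at the transition state. The forecast of 2.05 Å for C1-O9 was 0.16 Å too short. The bond to the methylene carbon appears as C5-O9 measuring 2.15 Å. For this second contact, the forecast of 1.95 Å for C5-O9 was 0.20 Å too short.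

The bond orders say how much of each bond is present at that geometry. The oxygen is tied to its two carbon neighbours by C1-O9 with a bond order of 0.30 and C5-O9 with a bond order of 0.36. On the nitrogen side of the ring the calculation has C1-N3 with a bond order of 1.22 and C5-N3 with a bond order of 1.58. Expressed as shares of the change between reactant and product, C1-O9 stands at 69% of its change in bond order, and C5-O9 stands at 37% of its change in bond order. On average the two forming and breaking bonds stand at 53% of their change in bond order. As to where the saddle point lies between the two sides, the blind forecast that the transition state would be central holds: this is a central transition state.

The energies remain. The two minima are separated by a reaction energy that comes to -4.6 kcal/mol. Read in the other direction, the step has a reverse barrier of 51.8 kcal/mol above the product. For the step as told here the data yield a barrier above the reactant that comes to 47.3 kcal/mol. Against this number, the blind forecast of 37.0 kcal/mol for the barrier was 10.3 kcal/mol too low.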